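`CC(=O)N(C)[C:2]1=[CH:8][C:9](=[O:1])[C:7](=[O:3])[O:4]1`

What becomes of the bonds O4-C7 and C7-C9 in `CC(=O)N(C)[C:2]1=[CH:8][C:9](=[O:1])[C:7](=[O:3])[O:4]1>>CC(=O)N(C)[C:2]([CH:8]=[C:9]=[O:1])=[O:4].[C-:7]#[O+:3]`, and what stands on each side of this step?

The step drawn here, read from left to right, is a loss of carbon monoxide from a furan-2,3-dione to an alpha-oxoketene.

Both O4-C7 and C7-C9 break, and no bond forms between atoms that were apart. The reactant `CC(=O)N(C)[C:2]1=[CH:8][C:9](=[O:1])[C:7](=[O:3])[O:4]1` is a five-membered ring of O4, C2, C8, C9 and C7. C2 holds the ring oxygen O4, the ring carbon C8 and a nitrogen that bears a methyl group and an acetyl group. C8 carries one hydrogen. C9 and C7 are neighbouring carbonyl carbons, with O1 on C9 and O3 on C7, and C7 closes the ring through O4. The product side has two molecules. In the open chain `CC(=O)N(C)[C:2](=[O:4])[CH:8]=[C:9]=[O:1]`, O4-C2 rises to a double bond, which makes C2 a carbonyl carbon, and C8-C2 drops to a single bond. C9-C8 rises to a double bond, and C9 is then the ketene carbon, with C8 and O1 as its two neighbours. The second product, `[C-:7]#[O+:3]`, is carbon monoxide, made up of C7 and O3. Its C7-O3 bond is drawn as a triple bond, with a formal negative charge on C7 and a formal positive charge on O3.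

One set of geometries, optimised at B3LYP-D3(BJ)/def2-SVP, serves both levels; all energies are electronic energies in the gas phase; reaction energies are differences between the separate, relaxed molecules of the two sides. At B3LYP/def2-SVP this step's reaction energy is 12.3 kcal/mol; at B3LYP-D3(BJ)/def2-SVP it is 15.4 kcal/mol, a shift of +3.1 kcal/mol. Over 350 counted steps of this class, the same change of level shifts the reaction energy by +3.0 kcal/mol in the median, by +2.6 kcal/mol to +3.2 kcal/mol in eight of ten; this step is among those counted and lies inside that span. On a further step of the class, the reaction energy at B3LYP-D3(BJ)/def2-SVP is estimated as the one at B3LYP/def2-SVP plus 3.0 kcal/mol; the margin is 0.4 kcal/mol, that span's farthest reach from its median; the margin tells how well the one level can stand in for the other in this class, not how accurate either is. On this step: 12.3 kcal/mol plus 3.0 kcal/mol gives 15.3 kcal/mol, where B3LYP-D3(BJ)/def2-SVP gives 15.4 kcal/mol; the difference, 0.1 kcal/mol, is inside the margin. On the same geometries the more reliable ωB97M-V/def2-TZVP gives this step a reaction energy of +8.3 kcal/mol.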